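What sits on or next to the reacting atoms in `c1cccc(c1)C1CCN(C(=O)N(c2[c:4]c(-c3ccccn3)n[nH]2)C[CH:9]=[CH2:7])CC1>>C(N1c2[nH]nc([c:4]2[C@@H:9](C1)[CH2:7])-c1ccccn1)(N1CCC(CC1)c1ccccc1)=O`? C4 is a ring carbon of the pyrazole, drawn with an open valence and no hydrogen. One neighbour of C4 bears the pyridyl group. The other neighbour bears a nitrogen that holds the urea carbonyl and the allyl group, whose alkene carbons are C9 and C7. Which bonds have to change? C9-C4 forms, and C7-C9 becomes a single bond. In the product, the open valence sits on the terminal carbon C7. The drawing shows a closure of a five-membered ring by an aryl radical onto an allyl group.

What might one expect from these structures? The forecaster reasoned that a sigma radical at C4 would be very reactive and poorly stabilized. The barrier should be small, since trading the alkene pi bond for a carbon-carbon sigma bond should be strongly exothermic. The forecaster thought the tether would cost something in bending the alkene over to C4. That cost should raise the barrier slightly, and the barrier should remain low. The forecaster pictured an early transition state, so C9-C4 should remain long. The ring being closed should keep it from being very long.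

How long is the forming bond, then? The computed saddle point has C9-C4 of length 2.25 Å at the transition state, and the product has C9-C4 at 1.52 Å in the path's last minimum. The blind forecast of 2.28 Å for C9-C4 in the transition state lay 0.03 Å too long. And what of the alkene bond? The calculation yields a C7-C9 length of 1.32 Å at the start of the path, C7-C9 at 1.35 Å at the saddle and C7-C9 at 1.48 Å at the path's product end.

How high is the climb? The scale is gas-phase electronic energy, from the minimum on the reactant side. The origin of coordinates and energies is OrbMol v2, which is a neural network potential. This step has a barrier of 3.0 kcal/mol. The blind guess of 5.5 kcal/mol for the barrier was 2.5 kcal/mol too high. Where does the step come out? The computation gives a reaction energy of -32.4 kcal/mol, between the minima at either end. The path began from a single initial conformer. The potential imitates ωB97M-V/def2-TZVPD.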